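`C[C:6]1(C)[N:7]=[N:4][C:8](C[N+](=O)[O-])(C[N+](=O)[O-])[S:5]1`

Two bonds have to break here, C6-N7 and N4-C8, and you can find both in the labelled reaction: `C[C:6]1(C)[N:7]=[N:4][C:8](C[N+](=O)[O-])(C[N+](=O)[O-])[S:5]1>>C[C:6](C)=[S+:5][C-:8](C[N+](=O)[O-])C[N+](=O)[O-].[N:7]#[N:4]`. As drawn, from left to right, this step is a loss of dinitrogen from a 2,5-dihydro-1,3,4-thiadiazole to a reactive thiocarbonyl ylide, which goes on to a thiirane in the Barton-Kellogg olefination. Let us read the drawing atom by atom. What is the reactant? It is a five-membered ring of C6, N7, N4, C8 and S5, with N7 and N4 joined by a double bond. What sits on C6? Two methyl groups, and its ring neighbours are N7 and S5. And on C8? Two side chains, each a methylene carrying a nitro group, and its ring neighbours are N4 and S5. Neither C6 nor C8 bears a hydrogen. Now take the ring apart. C6-N7 breaks and N4-C8 breaks, and the pair N7 and N4 leaves as a molecule of its own, dinitrogen, `[N:7]#[N:4]`. How is N7-N4 drawn in that molecule? As a triple bond. What remains of the ring? An open chain, `C[C:6](C)=[S+:5][C-:8](C[N+](=O)[O-])C[N+](=O)[O-]`, in which C6-S5 rises to a double bond. How many neighbours does each end of that chain have? C6 has three: S5 and its two methyl carbons. C8 has three as well: S5 and its two methylene carbons. Where do the new formal charges stand? S5 carries a positive one and C8 a negative one. Every barrier here is an electronic energy at B3LYP-D3(BJ)/def2-SVP; the geometries are those optimised in the gas phase, and a solvent model enters by single-point energies on them; barriers are heights above the reactant at its lowest located minimum. This step's barrier stands at 26.2 kcal/mol in a conductor-like polarizable continuum model of acetonitrile and at 26.8 kcal/mol in the SMD (solvation model based on density) continuum model of acetonitrile: a change of +0.6 kcal/mol. With 33 steps of this class counted, the shifts centre on a median of +0.9 kcal/mol, with eight of ten inside +0.4 kcal/mol to +1.2 kcal/mol; this step is one of the counted; it lies within that span. For a further step that belongs to this class, the class's rule gives that step's barrier in the SMD model of acetonitrile as the one in the conductor-like model of acetonitrile plus 0.9 kcal/mol, the margin being 0.5 kcal/mol, the span's greatest distance from the median; the margin speaks of the shift alone and leaves open whether either model is right; the margin of this class is larger than half of its median shift (0.5 kcal/mol against 0.9 kcal/mol): in eight of ten counted steps the barrier shifts the same way, by +0.4 kcal/mol at one end and +1.2 kcal/mol at the other. Carried out on this step, the rule gives 26.2 kcal/mol plus 0.9 kcal/mol, that is 27.1 kcal/mol; the calculation in the SMD model of acetonitrile gives 26.8 kcal/mol; the two lie 0.3 kcal/mol apart, inside the margin; the barrier in the conductor-like model of acetonitrile, left as it is, lies 0.6 kcal/mol from the value computed in the SMD model of acetonitrile.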